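`COc1cc[c:9](-[c:3]2[n:6][o:5][c:8](=O)[o:7]2)cc1`

C3 of the starting ring carries a benzene ring directly, through the ring carbon C9, and a methoxy group stands para to C9 on that benzene ring. The other two neighbours of C3 are N6 and O7, both members of the ring. N6 has O5 as its second ring neighbour, and N6 and O5 bear nothing beyond their ring bonds. O5 and O7 both end at C8, which carries a carbonyl oxygen outside the ring. Neither C3 nor C8 bears a hydrogen. The two neighbours of C9 in the benzene ring are unlabelled carbons, and each of them bears a hydrogen.

Drawn with labels, the step is `COc1cc[c:9](-[c:3]2[n:6][o:5][c:8](=O)[o:7]2)cc1>>COc1cc[c:9]([N:6]=[C:3]=[O:7])cc1.O=[C:8]=[O:5]`.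

As drawn, from left to right, this step is a loss of carbon dioxide from a dioxazolone to an isocyanate (the Lossen type).

The starting molecule, `COc1cc[c:9](-[c:3]2[n:6][o:5][c:8](=O)[o:7]2)cc1`, holds a ring of five atoms: C3, N6, O5, C8 and O7. On the right of the arrow stand two molecules. The isocyanate `COc1cc[c:9]([N:6]=[C:3]=[O:7])cc1` has the chain C9, N6, C3, O7, and the benzene ring with its methoxy group stands on N6 there. The second product, `O=[C:8]=[O:5]`, is carbon dioxide, built from C8, O5 and the carbonyl oxygen that C8 already carried.

Reading across the arrow, one bond forms and three break. C9-N6 forms. C9-C3 breaks, so the benzene ring leaves C3 and ends up on N6. N6-O5 breaks. C8-O7 breaks. Those two breaks open the ring at two places, and it falls apart into the two product molecules, one holding C3, N6 and O7, the other holding C8 and O5. C3-O7 rises to a double bond. O5-C8 rises to a double bond. C3 stays bonded to N6 and to O7, and C8 keeps its carbonyl oxygen. The methoxy group stands on the carbon opposite C9 on both sides of the arrow. All of these changes belong to one step as drawn, with no intermediate in the scheme.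

A bond's progress is the share made of its change in Wiberg bond order from end to end of the path; the energies, electronic, in the gas phase, at B3LYP-D3(BJ)/def2-SVP, count from the minimum at the reactant end of the path. 41.4 kcal/mol up to the saddle point, -43.9 kcal/mol from end to end of the path. The saddle point has C9-N6 at 2.12 Å (bond order 0.20), C9-C3 at 1.52 Å (bond order 0.86), N6-O5 at 1.96 Å (bond order 0.34) and C8-O7 at 1.99 Å (bond order 0.28). On the mean the four forming and breaking bonds have come 44% of their way at the saddle point; the 65 steps of its class computed alike show a median of 45%, eight of ten between 44% and 46%: this step lies at the lower edge of that span, within a point of its end. Up to a reaction energy of -46.0 kcal/mol, their median, these steps make up the more downhill half, with saddle points at a median of 45%; the other half at 46%: within a point of each other: in this class the two halves do not part; this step is of the less downhill half. Three classes computed alike, in the order of their median reaction energies, each with that median and with the median of how far the bonds have come at its saddle points: this step's class, 65 steps: -46.0 kcal/mol, 45%; a six-electron ring closure of a dienylketene to a cyclohexa-2,4-dienone, 94 steps: -28.2 kcal/mol, 28%; a cheletropic loss of sulfur dioxide from a 3-sulfolene to a diene, 408 steps: +1.1 kcal/mol, 54%. On a next step of this step's class allow for one point to either side of the class's median: eight of ten or more of its steps lie within that. At the more reliable ωB97M-V/def2-TZVP the median reaction energy for the cheletropic loss of sulfur dioxide from a 3-sulfolene to a diene would be about +14 kcal/mol in place of +1.1 kcal/mol.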